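`CC(=O)O[B:6](OC(C)=O)[CH2:3][C:5](C)=[O:4]`

Each reactant has boron B6 bonded to the methylene carbon C3, and C3 is joined to the carbonyl carbon C5, which bears O4 and a methyl group. In `CC(=O)O[B:6](OC(C)=O)[CH2:3][C:5](C)=[O:4]` two acetoxy groups sit on B6, each bound through an oxygen atom. In `CS[B:6](SC)[CH2:3][C:5](C)=[O:4]` two methylthio groups sit on B6, each bound through a sulfur atom. The acetoxy member reacts as `CC(=O)O[B:6](OC(C)=O)[CH2:3][C:5](C)=[O:4]>>CC(=O)O[B:6](OC(C)=O)[O:4][C:5](C)=[CH2:3]`, and the methylthio member reacts as `CS[B:6](SC)[CH2:3][C:5](C)=[O:4]>>CS[B:6](SC)[O:4][C:5](C)=[CH2:3]`. In both, B6-O4 forms and B6-C3 breaks, while C3-C5 rises to a double bond and C5-O4 drops to a single bond. The group that varies stands directly on B6, the atom at which one bond forms and another breaks.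

From these structures one would expect the shift to depend on the willingness of boron to accept O4. The forecaster reasoned that the oxygen atoms of the acetoxy groups would donate strongly into the empty orbital on boron and would leave it partly saturated. It thought that sulfur would be a poorer donor, and that a boron carrying two methylthio groups would stay more electrophilic. The bond from boron to C3 was thought to stretch more easily with sulfur on boron. The forecaster expected the methylthio member to have the lower barrier, and it judged the gap to depend on the Lewis acidity at boron alone.

Barriers are counted from the reactant at its lowest located minimum; unless something else is named they are given in electronic energy, in the gas phase, at ωB97M-V/def2-TZVP//B3LYP-D3(BJ)/def2-SVP. The blind forecast that the methylthio member would have the lower barrier does not hold: the barrier in electronic energy above the reactant at its lowest located minimum at ωB97M-V/def2-TZVP//B3LYP-D3(BJ)/def2-SVP in the gas phase for the acetoxy member, 14.4 kcal/mol, is lower than that for the methylthio member, 24.3 kcal/mol. For the gap, the blind forecast of 4.0 kcal/mol for the gap by which the methylthio member would lie below the other, both barriers taken in electronic energy above the reactant at its lowest located minimum at ωB97M-V/def2-TZVP//B3LYP-D3(BJ)/def2-SVP in the gas phase, came out 13.9 kcal/mol too large. Taken from one member to the other, the barrier in electronic energy above the reactant at its lowest located minimum at ωB97M-V/def2-TZVP//B3LYP-D3(BJ)/def2-SVP in the gas phase of the acetoxy member lies 9.9 kcal/mol below that of the methylthio member.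

The transition states come next. By bond order is meant the Wiberg bond order in the IAO basis, at B3LYP-D3(BJ)/def2-SVP. The bond to ask about now is B6-O4, which forms at the atom bearing the varied groups. The share of its change in bond order that B6-O4 has made at the transition state of the acetoxy member, 71%, is larger than that at the transition state of the methylthio member, 64%. Then comes B6-C3, which breaks at that atom. The share of its change in bond order that B6-C3 has made at the transition state of the methylthio member, 44%, is smaller than that at the transition state of the acetoxy member, 55%. With both bonds in view, the mean share of their change in bond order that the two forming and breaking bonds have made at the transition state of the methylthio member, 54%, is smaller than that at the transition state of the acetoxy member, 63%. Looking inside each member, at the transition state of the acetoxy member, B6-C3 is less advanced than B6-O4, and B6-O4 is further along than B6-C3 at the transition state of the methylthio member. How evenly the bonds change is a further question, and here the synchronicity at the transition state of the methylthio member, 0.81, is smaller than that at the transition state of the acetoxy member, 0.87. As for the position on the path, the transition state of the acetoxy member is late, while the transition state of the methylthio member is central.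

Where the step ends, the reaction energy in electronic energy between the separate, relaxed molecules of the two sides at ωB97M-V/def2-TZVP//B3LYP-D3(BJ)/def2-SVP in the gas phase for the acetoxy member, -10.6 kcal/mol, is lower than that for the methylthio member, -7.9 kcal/mol. Taken at the level of the geometries, the barrier in electronic energy above the reactant at its lowest located minimum at B3LYP-D3(BJ)/def2-SVP in the gas phase for the acetoxy member, 15.4 kcal/mol, is lower than that for the methylthio member, 27.7 kcal/mol.

And how does the barrier go with the share of change in bond order made by B6-C3?

In this pair the lower barrier in electronic energy above the reactant at its lowest located minimum at ωB97M-V/def2-TZVP//B3LYP-D3(BJ)/def2-SVP in the gas phase goes with the larger share of its change in bond order that B6-C3 has made at the transition state.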